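`CS[C:5](=[S:1])[O:4][c:9]1ccc(-c2c(F)c(F)c(F)c(F)c2F)cc1>>CS[C:5]([S:1][c:9]1ccc(-c2c(F)c(F)c(F)c(F)c2F)cc1)=[O:4]`

`CS[C:5](=[S:1])[O:4][c:9]1ccccc1>>CS[C:5]([S:1][c:9]1ccccc1)=[O:4]`

Read from left to right, both reactions drawn here are of one class: each is a 1,3 shift of an aryl group from oxygen to sulfur in O-aryl thiono compounds.

The single change between the two structures is the substituent on the ring carbon across from C9. The pentafluorophenyl member bears there a second benzene ring, joined through a carbon-carbon single bond and carrying fluorine at each of its five remaining positions; the hydrogen member bears a hydrogen atom at that place. Apart from this group, the two reactants are built alike. The central carbon C5 holds a methylthio group, a double bond to S1 and a single bond to O4, and O4 links C5 to C9 of the aryl ring. In both reactions the aryl group passes from O4 to S1 through C9. The new bond C9-S1 forms and C9-O4 breaks. O4-C5 rises to a double bond and C5-S1 drops to a single bond. The methylthio group stays on C5 throughout. Two ring atoms lie between C9 and the carbon bearing the varied group on either path round the ring, which places that group further off from the reacting atoms: it stands on no atom that gains or loses a bond, and next to none. Each product has C5 doubly bonded to O4 and singly bonded to the methylthio sulfur and to S1, and S1 carries the aryl ring through C9.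

Electronic energy and the gas phase apply to every barrier here; each structure is the one optimised at B3LYP-D3(BJ)/def2-SVP, whatever the level of its energy; a barrier means, for both members, the height above the reactant at its lowest located minimum; which barrier is the lower is said only for gaps over 1.0 kcal/mol.

At B3LYP/def2-SVP the barrier is 39.5 kcal/mol for the pentafluorophenyl member and 40.7 kcal/mol for the hydrogen member; the pentafluorophenyl member's is the lower by 1.2 kcal/mol.

At B3LYP-D3(BJ)/def2-SVP, the pentafluorophenyl member has a barrier of 39.3 kcal/mol and the hydrogen member one of 40.4 kcal/mol; between the two lies a gap of 1.1 kcal/mol, the pentafluorophenyl member being the lower.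

The pentafluorophenyl member's barrier moves by -0.2 kcal/mol from B3LYP/def2-SVP to B3LYP-D3(BJ)/def2-SVP, the hydrogen member's by -0.3 kcal/mol: the gap (the hydrogen member's barrier less the pentafluorophenyl member's) goes from +1.2 kcal/mol to +1.1 kcal/mol and so moves by 0.1 kcal/mol.

Among 177 counted pairs that 162 reactions of the class form, a barrier's move has a median size of 0.3 kcal/mol, a gap's move one of 0.1 kcal/mol, and eight of ten gaps move by no more than 0.5 kcal/mol; 55 of the pairs have a gap that is called at B3LYP/def2-SVP: at B3LYP-D3(BJ)/def2-SVP the order is kept in 46 of these, turned round in none and too close to call in 9; the class's count takes in this pair too.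

Turning to a further pair of the class, the gap at B3LYP-D3(BJ)/def2-SVP is usually found within 0.5 kcal/mol of the gap at B3LYP/def2-SVP; a barrier by itself moves by 0.3 kcal/mol in the median, at least twice as far as a gap (0.1 kcal/mol); these numbers leave aside how near either level comes to the truth.

Here the gap moves by 0.1 kcal/mol, which is within the allowance of 0.5 kcal/mol; and the order stands: the lower barrier is the pentafluorophenyl member's at B3LYP/def2-SVP and at B3LYP-D3(BJ)/def2-SVP.

How often such an estimate holds was counted on some computed cases of the class; for further cases it may hold less often.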